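What barrier does the step `c1ccc([C:5]#[N+:9][N-:7][CH:2]=[CH2:3])nc1>>c1ccc([C:5]2=[N:9][N:7]=[CH:2][CH2:3]2)nc1` have, and how much does that number differ from level to level on the structures of a single optimisation?

One bond has to be made: C5-C3, between the carbon that carries the pyridine ring and the methylene end of the vinyl group. Nothing has to break outright: C5-N9 goes from a triple to a double bond, C2-C3 drops to a single bond, and N7-C2 rises to a double bond. The formal charges on N9 and N7 are gone in the drawn product, and the new ring has five atoms: C5, N9, N7, C2 and C3. The step drawn here, read from left to right, is a 1,5-electrocyclisation of an N-vinyl nitrile imine.

The saddle point and the minima on both sides were optimised at B3LYP-D3(BJ)/def2-SVP, and each other level is a single point on those structures. How high is the saddle point at the level of its own geometry? What do two further levels give? How does each stand against the geometry's own level? And what is the energy of the whole step?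

For what comes next, unless something else is named, an energy here is an electronic energy at B3LYP-D3(BJ)/def2-SVP in the gas phase, and a barrier is counted from the reactant at its lowest located minimum. The closure of the ring through C5-C3 has an 18.1 kcal/mol barrier in electronic energy above the reactant at its lowest located minimum at B3LYP-D3(BJ)/def2-SVP in the gas phase. A single point with another basis set yields a 15.5 kcal/mol barrier in electronic energy above the reactant at its lowest located minimum at B3LYP-D3(BJ)/6-31G(d)//B3LYP-D3(BJ)/def2-SVP in the gas phase. A single point with another functional and another basis set yields a 16.1 kcal/mol barrier in electronic energy above the reactant at its lowest located minimum at ωB97X-D/6-311+G(d,p)//B3LYP-D3(BJ)/def2-SVP in the gas phase.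

Now the whole step, from the open chain to the closed ring. The calculation has a -40.9 kcal/mol reaction energy in electronic energy between the separate, relaxed molecules of the two sides at B3LYP-D3(BJ)/def2-SVP in the gas phase. The single point with another basis set brings a -45.8 kcal/mol reaction energy in electronic energy between the separate, relaxed molecules of the two sides at B3LYP-D3(BJ)/6-31G(d)//B3LYP-D3(BJ)/def2-SVP in the gas phase. The remaining single point brings a -50.6 kcal/mol reaction energy in electronic energy between the separate, relaxed molecules of the two sides at ωB97X-D/6-311+G(d,p)//B3LYP-D3(BJ)/def2-SVP in the gas phase.

What remains is the shift of the barrier against the geometry's own level. The first case is a change of basis set: going from B3LYP-D3(BJ)/def2-SVP to B3LYP-D3(BJ)/6-31G(d)//B3LYP-D3(BJ)/def2-SVP, in electronic energy in the gas phase, lowers the barrier, counted from the reactant at its lowest located minimum, by 2.6 kcal/mol. The second case changes functional and basis set alike: going from B3LYP-D3(BJ)/def2-SVP to ωB97X-D/6-311+G(d,p)//B3LYP-D3(BJ)/def2-SVP, in electronic energy in the gas phase, lowers the barrier, counted from the reactant at its lowest located minimum, by 2.0 kcal/mol.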